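Let's begin with the bonds, and you can find every one of them in this drawing: `c1ccc(O[C@@H:3]2[CH2:8][C:4](c3ccccc3)=[N:1]2)cc1>>c1ccc(O/[CH:3]=[N:1]\[C:4](c2ccccc2)=[CH2:8])cc1`. One bond breaks, and that is C8-C3. Now look at the neighbours. N1-C3 rises to a double bond, C8-C4 rises to a double bond, and C4-N1 drops to a single bond. The reactant on the left carries a four-membered ring with one nitrogen in it. The phenoxy group stands on C3 and the phenyl group on C4, and C8 ends up as a methylene end of an open chain. The step drawn here, read from left to right, is a four-electron ring opening of a 1-azetine.

So what do we ask today? How high is the saddle point on the way? Does one number describe it, or several? And from where do you start counting? Our convention for the hour: unless something else is named, an energy here is an electronic energy at ωB97M-V/def2-TZVP on geometries from B3LYP-D3(BJ)/def2-SVP in the gas phase, and a barrier is counted from the reactant at its lowest located minimum. On that count the step faces a 41.8 kcal/mol barrier in electronic energy above the reactant at its lowest located minimum at ωB97M-V/def2-TZVP//B3LYP-D3(BJ)/def2-SVP in the gas phase.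

Now walk through the kinds of energy, one at a time. What do you get once zero-point energy comes in? The calculation arrives at a 39.8 kcal/mol barrier in electronic energy with zero-point energy above the reactant at its lowest located minimum at ωB97M-V/def2-TZVP//B3LYP-D3(BJ)/def2-SVP in the gas phase. The next kind is enthalpy. The enthalpy of activation is the heat content of the saddle point minus that of the reactant, with zero-point and thermal motion counted in, at constant pressure. For this step you can write down a 39.7 kcal/mol barrier in enthalpy above the reactant at its lowest located minimum at ωB97M-V/def2-TZVP//B3LYP-D3(BJ)/def2-SVP in the gas phase. Free energy is the next stop, and there the step has a 40.1 kcal/mol barrier in free energy (harmonic, 1 atm) above the reactant at its lowest located minimum at ωB97M-V/def2-TZVP//B3LYP-D3(BJ)/def2-SVP in the gas phase. What about the low modes? Treated the other way, they leave you with a 40.1 kcal/mol barrier in free energy (low modes after Grimme, 1 atm) above the reactant at its lowest located minimum at ωB97M-V/def2-TZVP//B3LYP-D3(BJ)/def2-SVP in the gas phase. And the standard state? Switch it, and the harmonic treatment gives a 40.1 kcal/mol barrier in free energy (harmonic, 1 M) above the reactant at its lowest located minimum at ωB97M-V/def2-TZVP//B3LYP-D3(BJ)/def2-SVP in the gas phase. Switch both, and you have a 40.1 kcal/mol barrier in free energy (low modes after Grimme, 1 M) above the reactant at its lowest located minimum at ωB97M-V/def2-TZVP//B3LYP-D3(BJ)/def2-SVP in the gas phase.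

Now the starting point. One molecule goes in here, so there are no separated partners to think about. The path does have a starting point of its own, though, the minimum at its reactant end. Counted from there, the step shows a 40.1 kcal/mol barrier in electronic energy above the minimum at the reactant end of the path at ωB97M-V/def2-TZVP//B3LYP-D3(BJ)/def2-SVP in the gas phase.

Where does the step lead? The step has a reaction energy of -3.2 kcal/mol in electronic energy between the minima at the two ends of the path at ωB97M-V/def2-TZVP//B3LYP-D3(BJ)/def2-SVP in the gas phase. It also has a reaction energy of -8.1 kcal/mol in electronic energy between the minima at the two ends of the path at B3LYP-D3(BJ)/def2-SVP in the gas phase.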